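Let us begin with what the forecaster could see, and what stayed hidden. On the board stood the two drawn reactants, the drawn product, the list of bonds that change, and the questions. No energy and no distance from the calculation was on the board. We draw the same thing now: `C[C:3]1(C)[C:7](=O)[NH:6]1.C=[C:1]=[O:5]>>C=[C:1]([OH:5])[C:3](C)(C)[N:6]=[C:7]=O`. To fix the names, partner A is `C[C:3]1(C)[NH:6][C:7]1=O`, which bears H6, C3, N6 and C7, and partner B is `C=[C:1]=[O:5]`, which bears C1 and O5. In partner A, the atoms C3, N6 and C7 make up a ring of three; C3 carries two methyl groups, N6 carries H6, and C7 is a carbonyl carbon. Reading across the arrow, C3-C1 forms and O5-H6 forms, while C3-C7 breaks and N6-H6 breaks. The reacting atoms H6, N6, C7, C3, C1 and O5 can be traced round as a ring of six.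

Now the forecast. The forecaster reasoned that opening the small ring and making the isocyanate group should pull the barrier down. It reasoned that C3 would be difficult to bring up to C1, because C3 is flanked by two methyl groups. It also thought that the oxygen of the other molecule would be a reluctant taker of the hydrogen. The forecaster concluded that four bonds changing at once should cost a good deal of energy, even with a favourable overall balance. For the hydrogen, the forecaster pictured H6 roughly midway between N6 and O5. It expected H6 to stay somewhat nearer to the nitrogen, since the forecaster judged the bond to nitrogen to be the stronger of the two. With making and breaking taken as equally advanced, the transition state was expected to be central.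

We turn to the calculation, geometry before energy. At the saddle point the calculation gives 2.41 Å for C3-C1 and 1.74 Å for O5-H6 and 1.93 Å for C3-C7 and 1.05 Å for N6-H6 at the transition state. For reference, partner A starts with a C3-C7 distance of 1.48 Å at the reactant end of the path and an N6-H6 distance of 1.02 Å. To say how far each bond has come we need a convention: bond orders are Wiberg bond orders in the IAO basis and charges are IAO charges, at B3LYP-D3(BJ)/def2-SVP. By that count, C3-C7 has made 56% of its change in bond order at the transition state, and C3-C1 has made 25% of its change in bond order. For the two bonds to hydrogen, N6-H6 has made 15% of its change in bond order, and O5-H6 has made 10% of its change in bond order. Over all four, on average the four forming and breaking bonds stand at 27% of their change in bond order. As for the sequence, along the path C3-C7 changes before C3-C1, and along the path N6-H6 and O5-H6 change together.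

The next question is how high the saddle point lies. A word on the convention: unless something else is named, an energy here is an electronic energy at ωB97M-V/def2-TZVP on geometries from B3LYP-D3(BJ)/def2-SVP in the gas phase, and a barrier is counted from the separated molecules. The calculation gives a barrier of 36.3 kcal/mol in electronic energy above the separated molecules at ωB97M-V/def2-TZVP//B3LYP-D3(BJ)/def2-SVP in the gas phase.

Now the verdicts, item by item. On the barrier: the blind forecast of 32.0 kcal/mol for the barrier in electronic energy above the separated molecules at ωB97M-V/def2-TZVP//B3LYP-D3(BJ)/def2-SVP in the gas phase came out 4.3 kcal/mol too low. On the bond that H6 leaves: the blind forecast of 1.20 Å for N6-H6 at the transition state came out 0.15 Å too long, which counts as a hit. On the bond that H6 makes: the forecast of 1.30 Å for O5-H6 came out 0.44 Å too short. On the position along the path: the blind forecast that the transition state would be central does not hold: this is an early transition state.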